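How far along its path does the saddle point of this step lie, and where does that place the step among the others of its class?

On and next to the reacting atoms of `Fc1ccccc1-[c:12]1[cH:1][cH:8]c[c:4]([O:3][CH2:9][CH:2]=[CH2:5])[cH:11]1>>Fc1ccccc1[C:12]1=[CH:1][CH:8]=C[C:4](=[O:3])[C@@H:11]1[CH2:5][CH:2]=[CH2:9]` sit these groups. C4 bears the ether oxygen O3, and O3 carries the allyl chain of C9, C2 and C5. C9 is a methylene group, C2 a carbon with one hydrogen, and C5 a methylene end; none of the three chain carbons bears a substituent. C11 bears one hydrogen and stands in the ring between C4 and C12. C12 bears the aryl group, a phenyl ring with a fluorine on the carbon next to the link, so this group stands next to the reacting carbon C11 and meta to the ether oxygen. C1 and C8 are ring carbons with one hydrogen each. The reactant is thus an ether built on two linked benzene rings. The product keeps the fluorinated ring and has a six-membered ring ketone in place of the other benzene ring, with an allyl group on the carbon beside the carbonyl group.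

As drawn, from left to right, this step is a Claisen-type [3,3]-sigmatropic rearrangement of an allyl vinyl or allyl aryl ether, sulfide or amine.

Between the two ends, one bond forms and one breaks. C11-C5 forms, a new carbon-carbon bond from the ring to the methylene end of the chain. O3-C9 breaks, so the chain parts from the oxygen. Within the chain, C2-C5 drops to a single bond and C9-C2 rises to a double bond, which makes C9 the new methylene end. At the oxygen, C4-O3 rises to a double bond, and this is the carbonyl group of the product. C11-C4 drops to a single bond. Further round the ring, C12-C11 drops to a single bond, C1-C12 rises to a double bond, and C8-C1 drops to a single bond. C11 ends as a saturated carbon bearing its hydrogen, C5, C4 and C12, and the product is drawn with one defined configuration there. At the saddle point, the six atoms C11, C4, O3, C9, C2 and C5 form a ring of chair shape, and the changes at C12-C11, C1-C12 and C8-C1 lie outside that ring.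

How far a bond has come means the share that it has made of its change in Wiberg bond order between the path's two ends; energies are electronic, at B3LYP-D3(BJ)/def2-SVP, in the gas phase, counted from the minimum at the reactant end of the path. 32.6 kcal/mol is the barrier, +10.2 kcal/mol the reaction energy. The saddle point in numbers: C11-C5 2.20 Å (bond order 0.37) and O3-C9 2.11 Å (bond order 0.30). At the saddle point the two forming and breaking bonds have come 54% of their way on the mean; its class, 2,117 steps computed alike, has a median of 44%, with eight of ten from 37% to 54%: this step lies at the upper edge of that span, within a point of its end. These steps split at their median reaction energy, -16.3 kcal/mol: the more downhill half has its saddle points at a median of 41%, the other half at 46%: in this class the bonds have come less far at the saddle points of the more downhill steps; this step is of the less downhill half. From class to class: of the 87 classes computed alike, the third whose median reaction energies are the most downhill (-107.9 kcal/mol to -31.5 kcal/mol) has its classes' saddle points at a median of 27%, the middle third 39%, the third at the uphill end (-9.5 kcal/mol to +39.7 kcal/mol) 51%; this step's class, at -16.3 kcal/mol, is of the middle third; for related steps textbooks know this direction, the more downhill the earlier the saddle point, as the Hammond postulate. In this step's class the bonds have come within 10 points of the class's median in eight of ten or more of the steps: so much to allow for on a next step of the class; less far the more downhill that next step is.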